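Here is the step as drawn, and the groups on its reacting atoms are your way in: `C[C:8]#[N+:9][CH-:6]/[C:1](C)=[N:4]/c1cccc(Cl)c1>>C[c:8]1[n:9][cH:6][c:1](C)[n:4]1-c1cccc(Cl)c1`. The step drawn here, read from left to right, is a ring closure of a C-imidoyl nitrile ylide to an imidazole. What do you find at the two ends of the open chain? C8 carries a methyl group and is tied to N9 by a triple bond, and N9 bears the formal positive charge. At the other end stands N4, which bears an aryl ring with a chlorine at the meta position and is joined to C1 by a double bond. C1 carries the second methyl group. Between N9 and C1 lies C6, with one hydrogen and the formal negative charge. And the other side? The product is a single neutral molecule, a five-membered ring holding two nitrogens, and its drawing shows no formal charges. Which bond is new? C8-N4 forms, and that closes the ring. Which bond is gone? None breaks as drawn. Write the ring with localised double bonds, and you can read the changes in bond order along the chain. C8-N9, a triple bond in the reactant, drops to a double bond. C1-N4 drops to a single bond. C6-C1 rises to a double bond. The two reaction energies told here are taken between the reactant and the product, each at its lowest located minimum, as the product side's energy less the reactant side's; in this class one molecule becomes another; a single level serves throughout, B3LYP-D3(BJ)/def2-SVP in the gas phase, for geometries and harmonic frequencies too; 298.15 K, every species an ideal gas at 1 atm. In electronic energy the reaction energy is -55.8 kcal/mol, in free energy -51.2 kcal/mol: this step's correction comes to +4.6 kcal/mol. Zero-point energy and thermal enthalpy give +1.8 kcal/mol of the correction, the entropy term +2.8 kcal/mol. Leaving the class aside and counting all 14,077 computed steps in which one molecule becomes another, none larger than 26 non-hydrogen atoms, the corrections have their median at 0.0 kcal/mol; -1.7 kcal/mol to +2.8 kcal/mol holds four in five; a step of an unknown class can go by its electronic reaction energy alone, give or take 2.8 kcal/mol. Narrowed to this class (43 counted steps) the median correction is +4.9 kcal/mol and four in five fall between +4.0 kcal/mol and +5.7 kcal/mol; the step told here stands inside that range. The reaction energy in free energy of a further step of this class is estimated by its electronic reaction energy plus 4.9 kcal/mol, the margin being 0.9 kcal/mol (how far that range reaches from its median); neither margin says how accurate a reaction energy is at this level: each measures the spread of the correction. On this step the coarser rule adds nothing: -55.8 kcal/mol against -51.2 kcal/mol computed, 4.6 kcal/mol apart, outside the coarser rule's margin of 2.8 kcal/mol. The class's rule yields -55.8 kcal/mol plus 4.9 kcal/mol, that is -50.9 kcal/mol, and leaves 0.3 kcal/mol to the computed -51.2 kcal/mol: inside the class's margin of 0.9 kcal/mol; the nearer estimate is the class's. B3LYP-D3(BJ)/def2-SVP puts this step's electronic reaction energy too high: on the same geometries ωB97M-V/def2-TZVP gives -63.1 kcal/mol.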